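`C[C:7]1(C)[C:2](=O)[NH:1][C:5]1=O`

Two methyl groups sit on C7, a ring carbon that bears no hydrogen, and its two ring neighbours, C2 and C5, are both carbonyl carbons. These two carbonyl groups flank N1 as well, and N1 bears a single hydrogen. The step is `C[C:7]1(C)[C:2](=O)[NH:1][C:5]1=O>>C[C:7](C)=[C:2]=O.O=[C:5]=[NH:1]`. What is called its class here: steps of two public data sets, computed anew, whose bonds form, break and change in order between the same elements and in the same pattern as this one's. The reactant is a cyclic imide, and its ring has four members: N1, C2, C7 and C5 in turn. Its four ring bonds fall into two opposite pairs, and the bonds of each pair share no atom. One pair, C7-C5 and N1-C2, breaks in this step, so the ring opens and one molecule gives two. The other pair, C7-C2 and N1-C5, keeps the same atoms connected, and no pair of atoms that is unconnected in the reactant becomes bonded. C7-C2 rises to a double bond in dimethylketene, where C7 now bears only C2 and its two methyl groups, and C2 bears only C7 and its oxygen. N1-C5 rises to a double bond in isocyanic acid, where N1 bears only C5 and its hydrogen, and C5 bears only N1 and its oxygen. No hydrogen moves in the step: the one on N1 stays there, and the six of the two methyl groups stay on their carbons. At the saddle point of the step, the reacting atoms form a ring of four atoms. On geometries from B3LYP-D3(BJ)/def2-SVP throughout: electronic energies in the gas phase, with barriers from the minimum at the reactant end of the path. This step's barrier is 48.1 kcal/mol at M06-2X/def2-TZVP and 49.8 kcal/mol at ωB97M-V/def2-TZVP: it moves by +1.7 kcal/mol. That move has a median of +0.6 kcal/mol in its class (85 steps computed alike) and runs from -0.3 kcal/mol to +1.7 kcal/mol in eight of ten: this step lies at the upper edge of that span. For a next step of this class computed alike: add the class's median to the barrier at M06-2X/def2-TZVP and allow for 1.1 kcal/mol: in eight of ten or more of these steps the sum lay that near the barrier at ωB97M-V/def2-TZVP. On this step itself 48.1 kcal/mol with the median added gives 48.7 kcal/mol, 1.1 kcal/mol from the 49.8 kcal/mol at ωB97M-V/def2-TZVP: within that allowance; with nothing added the two barriers lie 1.7 kcal/mol apart; this step is itself among the 85 steps counted.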